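`CCC[C:9]#[N+:7][S-:8].C[C:5](C=O)=[CH2:2]>>CCC[C:9]1=[N:7][S:8][C@@:5](C)(C=O)[CH2:2]1`

`CCC[C:9]#[N+:7][S-:8].C[C:5](C)=[CH2:2]>>CCC[C:9]1=[N:7][S:8][C:5](C)(C)[CH2:2]1`

The two reactions drawn here belong to one class: read from left to right, each is a 1,3-dipolar cycloaddition of a nitrile sulfide to an alkene.

The single change between the two structures lies on the alkene: the formyl member carries a formyl group on C5 where the methyl member carries a methyl group. Everything else in the two drawings is identical. Each reaction starts from one nitrile sulfide, an open chain of C9, N7 and S8 with a triple bond between C9 and N7, a formal positive charge on N7, a formal negative charge on S8 and a propyl group on C9. Its partner has a double bond between C2 and C5; C2 is an unsubstituted methylene end, and C5 bears a methyl group in both members beside the varied group. In both reactions two bonds form, C9-C2 and S8-C5, and no bond breaks as drawn. C2-C5 drops to a single bond, and C9-N7 is drawn double in the product. The varied group stands directly on C5, a reacting atom that gains a bond to S8. Each product is a neutral ring of five atoms: C9, N7, S8, C5 and C2. Its C5 holds a methyl and a formyl group in the formyl member, with the configuration as drawn, and two methyl groups in the methyl member.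

Every barrier below is an electronic energy at B3LYP-D3(BJ)/def2-SVP; the energies in both media rest on the geometries optimised in the gas phase; either member's barrier starts from the separated molecules; a gap is called only where it is larger than 1.0 kcal/mol.

In the gas phase the calculation gives 2.3 kcal/mol for the formyl member and 6.0 kcal/mol for the methyl member: the formyl member has the lower barrier, by 3.7 kcal/mol.

In a conductor-like polarizable continuum model of toluene the barrier is 3.4 kcal/mol for the formyl member and 7.5 kcal/mol for the methyl member; between the two lies a gap of 4.1 kcal/mol, the formyl member being the lower.

Going from the gas phase to the conductor-like model of toluene, the barrier of the formyl member moves by +1.1 kcal/mol, that of the methyl member by +1.5 kcal/mol; with its sign, as the methyl member's barrier less the formyl member's, the gap reads +3.7 kcal/mol and then +4.1 kcal/mol: a move of 0.4 kcal/mol.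

Across 522 counted pairs of 364 reactions in this class, a single barrier moves by a median of 1.5 kcal/mol, the gap of a pair by a median of 0.3 kcal/mol, signs left aside; eight of ten gaps stay within 0.6 kcal/mol; counted over the 284 pairs whose gap is called in the gas phase: the same order in the conductor-like model of toluene in 258, the other order in none, too close to call in 26; this pair is one of those counted.

As for a further pair of this class, what the gap is in the gas phase serves as the estimate in the conductor-like model of toluene, and eight of ten stay within 0.6 kcal/mol of that; a barrier by itself moves by 1.5 kcal/mol in the median, at least twice as far as a gap (0.3 kcal/mol); what is counted is what the change of medium does to a pair's gap, not the error of the continuum model.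

This pair's gap moves by 0.4 kcal/mol, within the allowance of 0.6 kcal/mol; and the order stands: the lower barrier is the formyl member's in the gas phase and in the conductor-like model of toluene.

How often such an estimate holds was counted on some computed cases of the class; for further cases it may hold less often.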